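Seeing `C[CH:7]=[C:5]=O.BrC=[C:1]=[O:2]>>C[C@H:7]1[C:5](=O)[O:2]/[C:1]1=C/Br`, the forecaster reasoned that C7 would attack C1. The step drawn here, read from left to right, is a [2+2] cycloaddition of two ketenes to a 4-alkylidene beta-lactone (the diketene type). Partner A is `C[CH:7]=[C:5]=O`, which bears C5 and C7, and partner B is `[O:2]=[C:1]=CBr`, which bears C1 and O2. The drawn product holds a four-membered ring with an exocyclic double bond that carries the bromine. Two bonds must form, C7-C1 and C5-O2, while the methyl group stays on C7.

The forecaster reasoned that the methyl group would push density toward C7. It thought that negative charge would gather on O2 once C7-C1 began to bond, and that O2 would then close onto C5. The forecaster expected C7-C1 to be the bond further along at the saddle point, and it expected C5-O2 to stay long. The forecaster judged that the average of the two bonds would make the transition state central. The forecaster reasoned that two reactive cumulenes should ease the barrier, while the cost of bringing two molecules into a cyclic arrangement should push it up. The forecaster guessed a figure for each length and for the barrier.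

What has to be known first is what kind of path this is. The optimised structure has a single imaginary frequency of 309i cm-1, and the path runs in one stage.

Next, how long are the two contacts? The geometry places C7-C1 at 1.77 Å at the transition state. The forecast of 2.10 Å for C7-C1 was 0.33 Å too long. The oxygen end needs the same check. The same geometry places C5-O2 at 2.44 Å. The forecast of 2.50 Å for C5-O2 was 0.06 Å too long, which counts as a hit. For scale, the calculation also holds C7-C1 at 1.51 Å at the product end of the path and C5-O2 at 1.40 Å.

How much bonding does each contact carry? Bond orders are Wiberg bond orders in the IAO basis and charges are IAO charges, at B3LYP-D3(BJ)/def2-SVP. The two forming bonds carry a bond order of 0.60 for C7-C1 at the transition state and a bond order of 0.11 for C5-O2. On the two bonds of the old cumulated systems, the calculation has a bond order of 1.26 for C7-C5 and a bond order of 1.53 for C1-O2. Put as progress, C7-C1 stands at 61% of its change in bond order, and C5-O2 stands at 12% of its change in bond order. Across the pair, the two forming bonds have made 36% of their change in bond order on average, with a synchronicity of 0.32 at the transition state. The blind forecast that the transition state would be central does not hold: the transition state is early.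

Which orbital pairing lies closer in energy? The gap from the HOMO of partner A to the LUMO of partner B at B3LYP-D3(BJ)/def2-SVP, 3.9 eV, is smaller than the gap from the HOMO of partner B to the LUMO of partner A at B3LYP-D3(BJ)/def2-SVP, 5.5 eV. Does charge cross between the partners? Partner A has given up 0.47 e of charge at the transition state, and partner B has taken up 0.47 e of charge at the transition state.

What does reaching this point cost? What follows is free energy (harmonic, 1 M) at ωB97M-V/def2-TZVP on geometries from B3LYP-D3(BJ)/def2-SVP in the gas phase wherever nothing else is named, with each barrier counted from the complex of the two partners. Start with the deformation of each partner. The electronic distortion energy of partner B at B3LYP-D3(BJ)/def2-SVP in the gas phase, 29.3 kcal/mol, is larger than that of partner A, 11.4 kcal/mol. Set against that stands an electronic interaction energy of -25.7 kcal/mol between the two distorted partners at the transition state at B3LYP-D3(BJ)/def2-SVP in the gas phase.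

Where does the path come to rest? The step comes to a reaction energy of -23.5 kcal/mol in free energy (harmonic, 1 M) between the minima at the two ends of the path at ωB97M-V/def2-TZVP//B3LYP-D3(BJ)/def2-SVP in the gas phase.

Two barriers remain to be read. The first of them is a barrier of 14.9 kcal/mol in electronic energy above the separated molecules at B3LYP-D3(BJ)/def2-SVP in the gas phase. The second, and the one that matters here, is a barrier of 24.2 kcal/mol in free energy (harmonic, 1 M) above the complex of the two partners at ωB97M-V/def2-TZVP//B3LYP-D3(BJ)/def2-SVP in the gas phase. The blind forecast of 22.0 kcal/mol for the barrier in free energy (harmonic, 1 M) above the complex of the two partners at ωB97M-V/def2-TZVP//B3LYP-D3(BJ)/def2-SVP in the gas phase was 2.2 kcal/mol too low.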